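`C(#Cc1cc(N([C:5]([C@@H:9]2[CH2:3][CH2:7][C@H:6]([CH2:2][C@@H:4]2[OH:1])[CH3:8])=O)[C@H]2CC[C@@H](CC2)O[C@H]2COCC2)c(s1)C(=O)O)C(C)(C)C`

The part that moves is the cyclohexane ring C6-C7-C3-C9-C4-C2, seen here within the whole molecule: `C(#Cc1cc(N([C:5]([C@@H:9]2[CH2:3][CH2:7][C@H:6]([CH2:2][C@@H:4]2[OH:1])[CH3:8])=O)[C@H]2CC[C@@H](CC2)O[C@H]2COCC2)c(s1)C(=O)O)C(C)(C)C`. No bond forms or breaks: this is a cyclohexane ring leaving its chair. This ring carries a methyl group C8 on C6, the amide carbonyl C5 on C9 and a hydroxyl O1 on C4. The amide nitrogen holds a second cyclohexane, which bears an ether, and a thiophene, which bears a carboxylic acid and an alkyne ending in a tert-butyl group. Both geometries and energies were taken from OrbMol v2 (a neural network potential). The chair is the one in which C8 on C6 is equatorial, C5 on C9 is equatorial and O1 on C4 is axial. The path starts from this chair, which need not be the lower one. From the chair the ring goes over to a twist-boat.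

The forecaster began from parent cyclohexane and its path over a crest to a twist-boat. The forecaster judged the starting chair fairly comfortable, with only the small hydroxyl paying a little through contacts with axial hydrogens, a cost partly released on leaving the chair. The forecaster also saw that O1 could donate a hydrogen bond to the amide oxygen, and reasoned that the torsion about C9-C4 could stay near gauche in a suitable twist-boat, leaving that bond largely intact. The crest needed flattened torsions, but the forecaster thought the path could place them on the C6-C7-C3 side and spare the amide. The heavy groups on the amide nitrogen were taken to rotate away and add little, while the methyl might turn slightly pseudo-axial and offset some of the relief. The forecaster therefore settled on a barrier near the parent value and an end point slightly below the parent's.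

Values are gas-phase electronic energy, measured from the first minimum. The path crosses a saddle point 12.9 kcal/mol above the start. The barrier is that of one starting conformer. The forecast of 10.5 kcal/mol for the barrier lay 2.4 kcal/mol too low. Counted from the start, the final form is 10.7 kcal/mol higher. For end minus start the guess came to 5.2 kcal/mol, 5.5 kcal/mol too low. The final form is held by a barrier of 2.2 kcal/mol for the way back. The potential was built to copy ωB97M-V in def2-TZVPD. At the transition state the total pucker of the ring comes to 0.63 Å; it is 0.59 Å in the chair and 0.77 Å in the twist-boat. Other ways out of this chair, and the other chair, were not computed.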